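`C[C:9]#[CH:1].FC(F)[S:3][OH:8]>>C/[CH:9]=[CH:1]/[S@@:3](C(F)F)=[O:8]`

`C[C:9]#[CH:1].C1CC1[S:3][OH:8]>>C/[CH:9]=[CH:1]/[S@:3](C1CC1)=[O:8]`

Read from left to right, both reactions drawn here are of one class: each is a syn addition of a sulfenic acid to an alkyne over five centres, giving the vinyl sulfoxide.

Both the difluoromethyl member and the cyclopropyl member start from propyne, in which the terminal carbon C1 is triple-bonded to C9 and C9 carries the methyl group. The second molecule in each is a sulfenic acid, with S3 bonded to O8 and O8 bonded to H8. In both reactions the C9-H8 bond and the C1-S3 bond form, and the O8-H8 bond breaks. The one group that is changed stands on S3, an atom that gains a bond: it is a difluoromethyl group in the difluoromethyl member and a cyclopropyl ring in the cyclopropyl member. The products are two vinyl sulfoxides, in which C1 and C9 are joined by a double bond, O8 remains on S3 as the sulfoxide oxygen, and C9 bears the former H8 and the methyl group.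

A gap is called only where it is larger than 1.0 kcal/mol; one set of geometries, from B3LYP-D3(BJ)/def2-SVP, serves both levels; every barrier below is an electronic energy in the gas phase; for either member a barrier is the height above the separated molecules. At B3LYP-D3(BJ)/def2-SVP the barrier is 13.0 kcal/mol for the difluoromethyl member and 11.8 kcal/mol for the cyclopropyl member: the cyclopropyl member has the lower barrier, by 1.2 kcal/mol. The barriers at ωB97M-V/def2-TZVP are 18.8 kcal/mol for the difluoromethyl member and 19.0 kcal/mol for the cyclopropyl member; at 0.2 kcal/mol apart the two are too close to call. From B3LYP-D3(BJ)/def2-SVP to ωB97M-V/def2-TZVP the difluoromethyl member's barrier moves by +5.8 kcal/mol and the cyclopropyl member's by +7.2 kcal/mol: the gap (the cyclopropyl member's barrier less the difluoromethyl member's) goes from -1.2 kcal/mol to +0.2 kcal/mol and so moves by 1.4 kcal/mol. Taking the counted pairs of the class together, 274 pairs of 197 reactions, a gap moves by 0.3 kcal/mol in the median where a barrier moves by 6.2 kcal/mol (sizes alone), and by 0.8 kcal/mol or less in eight pairs of ten; where the gap is called at B3LYP-D3(BJ)/def2-SVP, in 119 pairs, the order holds at ωB97M-V/def2-TZVP in 107, turns in none and is too close to call in 12; the count takes in this pair too. As for a further pair of this class, the gap at ωB97M-V/def2-TZVP is estimated as the gap at B3LYP-D3(BJ)/def2-SVP, plus or minus 0.8 kcal/mol in eight cases of ten; a single barrier is another matter: its median move, 6.2 kcal/mol, is at least twice the gap's, 0.3 kcal/mol; how true either level is lies outside these numbers. Worked on this pair: a move of 1.4 kcal/mol, beyond the allowance of 0.8 kcal/mol; the order of the two is called at B3LYP-D3(BJ)/def2-SVP and too close to call at ωB97M-V/def2-TZVP.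

How often such an estimate holds was counted on some computed cases of the class; for further cases it may hold less often.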